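`C[c:3]1[n:8][cH:9][cH:5][n:1][n:7]1.CC/[CH:2]=[CH:6]/C`

A methyl group sits on C3 of the azine `C[c:3]1[n:8][cH:9][cH:5][n:1][n:7]1`, and C3 stands between the ring nitrogens N7 and N8. C5, the other ring carbon that reacts, carries a hydrogen; its ring neighbours are N1 and C9, and C9 carries a hydrogen as well. In the alkene `CC/[CH:2]=[CH:6]/C`, C2 carries an ethyl group and C6 a methyl group, each of these carbons also bears one hydrogen, and the two groups are drawn trans across the double bond. The whole step reads `C[c:3]1[n:8][cH:9][cH:5][n:1][n:7]1.CC/[CH:2]=[CH:6]/C>>CC[C@@H:2]1[C@@H:5]2[CH:9]=[N:8][C@@:3](C)([N:7]=[N:1]2)[C@H:6]1C`.

As drawn, from left to right, this step is a Diels-Alder reaction of an azine with an alkene.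

Which new bonds join the two molecules? Two bonds form. C3-C6 forms between the ring carbon with the methyl group and the alkene carbon with the methyl group. C5-C2 forms between the ring carbon with the hydrogen and the alkene carbon with the ethyl group. Each alkene carbon thus ends up bonded to one ring carbon of the azine.

What becomes of the bonds already present? None of them breaks as drawn, and every atom of both molecules stays in the product. C6-C2 drops to a single bond. In the ring, C3-N7 drops to a single bond, C3-N8 drops to a single bond, N1-C5 drops to a single bond, and C9-C5 drops to a single bond. N7-N1 rises to a double bond, and N8-C9 rises to a double bond.

What does each reacting atom carry in the product? C3 is bonded to N7, N8, C6 and its methyl group, with no hydrogen on it. C5 is bonded to N1, C9, C2 and its hydrogen. C6 holds its methyl group and its hydrogen, and is bonded to C3 and C2. C2 holds its ethyl group and its hydrogen, and is bonded to C5 and C6.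

What skeleton do these links make? C3 and C5 are the bridgeheads of a bicyclic product, and three bridges of two atoms each run between them: N7 and N1, N8 and C9, C6 and C2. Four stereocentres are drawn in it, at C2, C3, C5 and C6.

Energies are electronic, at B3LYP-D3(BJ)/def2-SVP in the gas phase, counted from the complex of the two partners; how far a bond has come means the share made of its change in Wiberg bond order between the path's two ends. 24.3 kcal/mol up to the saddle point, -7.0 kcal/mol from end to end of the path. The saddle point in numbers: C3-C6 2.18 Å (bond order 0.38) and C5-C2 2.09 Å (bond order 0.43).

There the two forming bonds have come 43% of their way on the mean; in its class, 210 steps computed alike, the median is 42% and eight of ten lie between 39% and 44%: this step lies at the upper edge of that span, within a point of its end. Halved at the median of their reaction energies, -7.0 kcal/mol, these steps show a median of 41% at the saddle points of the more downhill half and of 43% in the other half: in this class the bonds have come less far at the saddle points of the more downhill steps; this step is of the more downhill half. Three classes computed alike, in the order of their median reaction energies, each with that median and with the median of how far the bonds have come at its saddle points: an epoxidation of an alkene by a peracid (the Prilezhaev reaction), 120 steps: -52.6 kcal/mol, 28%; a transfer of two hydrogens from an amine borane to a carbonyl group, 97 steps: -15.3 kcal/mol, 38%; this step's class, 210 steps: -7.0 kcal/mol, 42%. Eight of ten or more of the steps of this step's class keep within 3 points of its median; allow for as much on a next step of the class; less far the more downhill that next step is. For steps of this kind the more reliable ωB97M-V/def2-TZVP puts the reaction energy about 6 kcal/mol lower than B3LYP-D3(BJ)/def2-SVP does, which would make it about -13 kcal/mol for this step. At ωB97M-V/def2-TZVP the median reaction energy for this step's class would be about -13 kcal/mol in place of -7.0 kcal/mol.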